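In `C[C:2]1=[C:3](C)[NH:8][CH2:4]O1>>[H]/[N:8]=[C:3](\C)[C:2]1(C)O[CH2:4]1` the bond to be made is C4-C2 and the bond to be broken is C4-N8. What changes in this step is this: a carbon-carbon bond forms, a carbon-nitrogen bond breaks, a carbon-nitrogen single bond becomes a double bond and a carbon-carbon double bond becomes a single bond; the class of this step holds steps that start from one molecule, taken from two public data sets and computed anew, that share one pattern of such changes with it. In the steps of one class the same bonds change and the same ones share an atom; the members have at most 10 non-hydrogen atoms. The reactant is a five-membered ring built from C2, C3, N8, C4 and one oxygen atom. C2 and C3 are joined by the double bond of the ring, and each of them carries a methyl group. C2 is also bonded to the ring oxygen, and C3 to N8, a nitrogen that bears one hydrogen. C4 is a methylene carbon standing between N8 and the oxygen. With C4-N8 broken, the five-membered ring is open at the nitrogen, and C4 is attached to C2 through the new bond. N8-C3 rises to a double bond, and C2-C3 drops to a single bond. At the saddle point the reacting atoms C2, C3, N8 and C4 form a ring of four atoms. The product is an epoxide: its new three-membered ring consists of C2, C4 and the oxygen. C2 is now a ring carbon bearing the methyl group and C3, and C3 is an imine carbon outside the ring, doubly bonded to N8, which bears its hydrogen. In this class one molecule passes through the saddle point; level, geometries and harmonic frequencies: B3LYP-D3(BJ)/def2-SVP, gas phase; both barriers count from the minimum at the reactant end of the path. A barrier with zero-point energy is the electronic barrier plus the change in the energy that vibrations retain at absolute zero. -3.4 kcal/mol: that is the correction of this step, whose barrier is 66.5 kcal/mol in electronic energy and 63.1 kcal/mol with zero-point energy. In the 194 steps counted for this class the median correction is -2.3 kcal/mol, four in five from -3.1 kcal/mol to -1.6 kcal/mol; this step's correction lies under that range. An estimate for a further step of the class: its electronic barrier with 2.3 kcal/mol taken off, give or take 0.8 kcal/mol; at least four counted steps in five bear that out. 66.5 kcal/mol less 2.3 kcal/mol leaves 64.2 kcal/mol; computed: 63.1 kcal/mol; the gap, 1.1 kcal/mol, lies outside the margin.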